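I start where the forecaster started. The forecaster thought of a dipole closing onto a triple bond. I want the structures on the page before I go on. Partner A is `[CH2:7]=[N+:6](C)[N-:8]C(C)=O`, which bears N6, C7 and N8, and partner B is `C[C:9]#[C:4]Br`, which bears C4 and C9. The labelled reaction is `CC(=O)[N-:8][N+:6](C)=[CH2:7].C[C:9]#[C:4]Br>>CC(=O)[N:8]1[N:6](C)[CH2:7][C:4](Br)=[C:9]1C`. I read it atom by atom. C7 is a methylene end, doubly bonded to N6, which carries a formal positive charge and a methyl group. N8 carries the formal negative charge and the acetyl group. C4 bears the bromine, C9 bears a methyl group, and a triple bond joins them. In the product C7-C4 forms and N8-C9 forms. That closes a ring of five atoms. The product is `CC(=O)N1C(C)=C(Br)CN1C`.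

Now the forecaster's reasoning, step by step. The forecaster reasoned that the acetyl group spreads the negative charge of the nitrogen and would weaken the dipole as a donor. It reasoned that neither methyl nor bromine would make the alkyne a strong acceptor. The barrier was therefore expected to be of middling height. For the methylene end, the forecaster argued that it is open to approach and that the brominated carbon should be the electrophilic end of the triple bond. That contact was expected to be the tighter of the two. The forecaster judged the acylated nitrogen a weaker nucleophile, and it thought that the groups on both atoms of the second contact would get in the way. That contact was expected to stay wider. On the look of the saddle point, the forecaster assumed a strongly energy-releasing step with a middling barrier, and it concluded that the transition state should be central.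

I commit to that as the expectation and turn to the calculation. Geometry comes before energy. I check that the stationary point is a proper saddle point, and it has a single imaginary frequency of 347i cm-1. I ask what moves in that mode. C7-C4 makes up 82% of the stretching of the two forming bonds in the imaginary mode. Then the carbon-carbon contact itself: the optimised structure has C7-C4 at 2.17 Å at the transition state. On this distance, the forecast of 2.20 Å for C7-C4 came out 0.03 Å too long, which counts as a hit. For scale, the path ends with C7-C4 at 1.51 Å at the product end of the path. Next the contact to nitrogen. At the saddle point I find N8-C9 at 2.55 Å at the transition state. The forecast of 2.55 Å for N8-C9 came out exactly right, which counts as a hit. Its end point is N8-C9 at 1.42 Å at the product end of the path.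

Distances are one thing, bonding is another. A word on definitions: the charges are IAO charges and the bond orders are of Wiberg's kind, in the IAO basis, at B3LYP-D3(BJ)/def2-SVP. I take the two new contacts one at a time. C7-C4 has made 32% of its change in bond order at the transition state. N8-C9 has made 16% of its change in bond order. The bond order of N8-C9 at the transition state, 0.17, is smaller than that of C7-C4, 0.33. I also look at the two bonds that give up order, and the saddle point shows C7-N6 with a bond order of 1.41 at the transition state and C4-C9 with a bond order of 2.47. How does the path run as a whole? The path has a single stage, and along the path N8-C9 lags behind C7-C4. One number covers both new bonds: the two forming bonds have made 24% of their change in bond order on average at the transition state. Where the saddle point sits on the path is now the question, and the blind forecast that the transition state would be central does not hold: the saddle point is early.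

Only the energies are left. I fix the convention once: unless something else is named, an energy here is an electronic energy at ωB97M-V/def2-TZVP on geometries from B3LYP-D3(BJ)/def2-SVP in the gas phase, and a barrier is counted from the separated molecules. I take the whole step before the climb, and the calculation gives a reaction energy of -68.3 kcal/mol in electronic energy between the separate, relaxed molecules of the two sides at ωB97M-V/def2-TZVP//B3LYP-D3(BJ)/def2-SVP in the gas phase. Then the climb, which comes out as a barrier in electronic energy above the separated molecules at ωB97M-V/def2-TZVP//B3LYP-D3(BJ)/def2-SVP in the gas phase that comes to 11.3 kcal/mol. Against that number, the blind forecast of 19.0 kcal/mol for the barrier in electronic energy above the separated molecules at ωB97M-V/def2-TZVP//B3LYP-D3(BJ)/def2-SVP in the gas phase came out 7.7 kcal/mol too high.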